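As a synthetic chemist I look at the drawings before anything else. Both starting materials are four-membered lactones, and they differ in one group. `CCC[C@H:8]1[CH2:3][C:9](=O)[O:5]1` carries a propyl chain on C8, and `COC(=O)[C@H:8]1[CH2:3][C:9](=O)[O:5]1` carries a methoxycarbonyl group at that position. In both rings C8 is bonded to the ring oxygen O5 and to the methylene carbon C3, and C3 is bonded to the carbonyl carbon C9. Each ring splits into an alkene and carbon dioxide, as in `CCC[C@H:8]1[CH2:3][C:9](=O)[O:5]1>>CCC[CH:8]=[CH2:3].O=[C:9]=[O:5]` for the propyl member. C8-O5 breaks and C3-C9 breaks. C3-C8 rises to a double bond, and O5-C9 rises to a double bond. The varied group sits directly on C8, an atom that loses a bond.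

The forecaster reasoned that C8-O5 would stretch ahead of C3-C9 and that positive charge would gather on C8. It reasoned that the propyl chain would support this charge. The forecaster expected the ester group to pull electrons away from C8 and to make stretching C8-O5 more expensive. Conjugation of the ester with the new double bond should recover part of that penalty. The forecaster judged that this recovery would be smaller than the electrostatic cost. The forecaster concluded that the methoxycarbonyl member would have the higher barrier and that the propyl member would have the lower one. It expected a clear gap between the two.

Unless something else is named, an energy here is an electronic energy at ωB97M-V/def2-TZVP on geometries from B3LYP-D3(BJ)/def2-SVP in the gas phase, and a barrier is counted from the reactant at its lowest located minimum. The blind forecast that the propyl member would have the lower barrier holds: the barrier in electronic energy above the reactant at its lowest located minimum at ωB97M-V/def2-TZVP//B3LYP-D3(BJ)/def2-SVP in the gas phase for the methoxycarbonyl member, 44.8 kcal/mol, is higher than that for the propyl member, 40.5 kcal/mol. As for the size of the gap, the blind forecast of 4.0 kcal/mol for the gap by which the propyl member would lie below the other, both barriers taken in electronic energy above the reactant at its lowest located minimum at ωB97M-V/def2-TZVP//B3LYP-D3(BJ)/def2-SVP in the gas phase, came out 0.3 kcal/mol too small, which counts as a hit. In the calculation, the barrier in electronic energy above the reactant at its lowest located minimum at ωB97M-V/def2-TZVP//B3LYP-D3(BJ)/def2-SVP in the gas phase of the methoxycarbonyl member lies 4.3 kcal/mol above that of the propyl member.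

Now the two transition states, bond by bond. The charges are IAO charges and the bond orders are of Wiberg's kind, in the IAO basis, at B3LYP-D3(BJ)/def2-SVP. The group stands on C8. The bond to ask about next is C8-O5. C8-O5 at the transition state of the methoxycarbonyl member, 2.10 Å, is shorter than that bond at the transition state of the propyl member, 2.16 Å. At the transition state of the propyl member, C3-C9 is less advanced than C8-O5, and C8-O5 is further along than C3-C9 at the transition state of the methoxycarbonyl member. Next comes C3-C9 and the atoms at its ends: the two members are about the same in the C3-C9 distance, the charge on C3 and the charge on C9, all at the transition state. Back at the carbon end of C8-O5, the charge on C8 at the transition state of the propyl member, 0.12 e, is more positive than that at the transition state of the methoxycarbonyl member, 0.05 e. At the oxygen end, the charge on O5 at the transition state of the methoxycarbonyl member, -0.49 e, is more positive than that at the transition state of the propyl member, -0.52 e. For the place of the saddle point on the path, the transition state is central in both members. For the finished products, the reaction energy in electronic energy between the separate, relaxed molecules of the two sides at ωB97M-V/def2-TZVP//B3LYP-D3(BJ)/def2-SVP in the gas phase for the methoxycarbonyl member, -13.0 kcal/mol, is lower than that for the propyl member, -6.2 kcal/mol. One more pair of barriers closes the comparison: the barrier in electronic energy above the reactant at its lowest located minimum at B3LYP-D3(BJ)/def2-SVP in the gas phase for the methoxycarbonyl member, 39.0 kcal/mol, is higher than that for the propyl member, 36.0 kcal/mol.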